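`C1CC[CH:7]=[N+:2]([O-:6])C1.COC[C:8]#[N:3]`

The bonds of this step change in a ring of five atoms at the saddle point, C7, N2, O6, C8 and N3, drawn from the two molecules of the reaction `C1CC[CH:7]=[N+:2]([O-:6])C1.COC[C:8]#[N:3]>>COC[C:8]1=[N:3][C@@H:7]2CCCC[N:2]2[O:6]1`. As drawn, from left to right, this step is a 1,3-dipolar cycloaddition of a nitrone to a cyano group.

Which bonds must change? On the left, C7 carries one hydrogen and stands double-bonded to N2, a ring nitrogen with a formal positive charge, and N2 bears O6 with a formal negative charge. In the other molecule, C8 is triple-bonded to N3 and bears the methoxymethyl group. Two bonds form, C7-N3 and O6-C8. C7-N2 drops to a single bond. N3-C8 is drawn triple on the left and double on the right.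

Where do the structures come from? The saddle point and the minima on both sides were optimised at B3LYP-D3(BJ)/def2-SVP, and each further level here is a single point on those structures. Three questions are open. How high is the barrier at the geometry's own level? What is the energy of the whole step? How far do these two numbers differ at the other levels?

Take the geometry's own level. Unless the sentence names something else, read every energy as electronic energy at B3LYP-D3(BJ)/def2-SVP in the gas phase and every barrier as measured from the separated molecules. The calculation finds a barrier that comes to 6.1 kcal/mol in electronic energy above the separated molecules at B3LYP-D3(BJ)/def2-SVP in the gas phase. For the whole step, it finds a reaction energy of -26.4 kcal/mol in electronic energy between the separate, relaxed molecules of the two sides at B3LYP-D3(BJ)/def2-SVP in the gas phase.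

What does another functional give on the same basis set? The next level is PBE0-D3(BJ)/def2-SVP. The single point on these structures yields a barrier that comes to 3.8 kcal/mol in electronic energy above the separated molecules at PBE0-D3(BJ)/def2-SVP//B3LYP-D3(BJ)/def2-SVP in the gas phase. From B3LYP-D3(BJ)/def2-SVP to PBE0-D3(BJ)/def2-SVP//B3LYP-D3(BJ)/def2-SVP the barrier, counted from the separated molecules, falls by 2.3 kcal/mol; both barriers are in electronic energy in the gas phase. The whole step comes out with a reaction energy of -33.5 kcal/mol in electronic energy between the separate, relaxed molecules of the two sides at PBE0-D3(BJ)/def2-SVP//B3LYP-D3(BJ)/def2-SVP in the gas phase.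

What remains is a level with another functional and another basis set in one. That level is ωB97M-V/def2-TZVP. Its single point on the same structures yields a barrier that comes to 8.9 kcal/mol in electronic energy above the separated molecules at ωB97M-V/def2-TZVP//B3LYP-D3(BJ)/def2-SVP in the gas phase. From B3LYP-D3(BJ)/def2-SVP to ωB97M-V/def2-TZVP//B3LYP-D3(BJ)/def2-SVP the barrier, counted from the separated molecules, rises by 2.8 kcal/mol; both barriers are in electronic energy in the gas phase. The whole step comes out with a reaction energy of -27.2 kcal/mol in electronic energy between the separate, relaxed molecules of the two sides at ωB97M-V/def2-TZVP//B3LYP-D3(BJ)/def2-SVP in the gas phase.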